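The drawing of `O=[C:3]1[O:8][CH2:5][C@H:4]1C(F)(F)F>>O=[C:3]=[O:8].FC(F)(F)[CH:4]=[CH2:5]` places a trifluoromethyl group and one hydrogen on C4, the stereocentre of the reactant, and a carbonyl oxygen on C3, while C5 is a methylene carbon. As drawn, from left to right, this step is a loss of carbon dioxide from a beta-lactone ([2+2] cycloreversion to an alkene). The reactant `O=[C:3]1[O:8][CH2:5][C@H:4]1C(F)(F)F` is a four-membered ring of three carbons and one oxygen: C3 is bonded to O8 and to C4, and C5 is bonded to O8 and to C4. Two bonds break, C4-C3 and C5-O8. These two bonds share no atom, so the ring divides into the pair C3 and O8 and the pair C4 and C5. The O8-C3 bond rises to a double bond in carbon dioxide `O=C=O`. The C4-C5 bond rises to a double bond in the alkene `[CH2:5]=[CH:4]C(F)(F)F`, where C4 is no longer a stereocentre. The level is B3LYP-D3(BJ)/def2-SVP throughout, and the kind of energy is electronic; the structures are the gas-phase ones throughout, and a solvent model is laid on them in single-point calculations; as its zero a barrier has the reactant at its lowest located minimum. This step has a barrier of 39.9 kcal/mol in the gas phase and one of 39.6 kcal/mol in a conductor-like polarizable continuum model of acetonitrile: the change of medium shifts the barrier by -0.3 kcal/mol. With 172 steps of this class counted, the barrier shifts by a median of -4.1 kcal/mol, in eight of ten steps by -6.8 kcal/mol to -0.6 kcal/mol; this step is one of the counted; it lies above that span. Where a further step of this class comes in, the barrier in the conductor-like model of acetonitrile is estimated as the one in the gas phase less 4.1 kcal/mol; the margin that goes with the estimate is 3.5 kcal/mol, the farthest that the span runs from its median; the margin takes up the spread of the shift: how near a continuum model comes to a real solvent is another matter; with 3.5 kcal/mol of margin on 4.1 kcal/mol, eight cases of ten share the sign of the shift, while its size runs from -6.8 kcal/mol to -0.6 kcal/mol. On the present step 39.9 kcal/mol less 4.1 kcal/mol comes out at 35.8 kcal/mol, beside 39.6 kcal/mol computed in the conductor-like model of acetonitrile, so that 3.8 kcal/mol lies between the two, outside the margin; with nothing taken off the gap would be 0.3 kcal/mol: on this step the rule does worse than leaving the barrier as it is.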